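Which bonds change in the step `C[C@@:8]12[N:11]=[N:3][C@@H:9]([N:6]=[N:1]1)[C:10](C)=[CH:7]2>>C[c:8]1[n:11][n:3][cH:9][c:10](C)[cH:7]1.[N:6]#[N:1]`? The step drawn here, read from left to right, is a retro-Diels-Alder loss of dinitrogen from the bicyclic adduct of an azine and an alkyne. Two bonds have to break, C8-N1 and N6-C9, and the bonds made lie between atoms that are already joined in the reactant. In `C[C:10]1=[CH:7][C@:8]2(C)[N:11]=[N:3][C@H:9]1[N:6]=[N:1]2` the bridgehead carbons C8 and C9 are linked by three bridges of two atoms each: N1 and N6 with a double bond between them, N11 and N3 with a double bond between them, and C7 and C10 with a double bond between them. C8 bears a methyl group and C9 a hydrogen; on the carbon bridge, C10 bears a methyl group and C7 a hydrogen. C8 is bonded to N1, N11 and C7, and C9 to N6, N3 and C10. With C8-N1 and N6-C9 broken, N1-N6 rises from a double bond to the triple bond of dinitrogen, `N#N`. The other two bridges and the two bridgeheads make up one six-membered ring of four carbons and two adjacent nitrogens, `C[c:10]1[cH:9][n:3][n:11][c:8](C)[cH:7]1`. New in this ring is a bond system drawn as delocalised over the whole ring, C8-N11, C8-C7, C9-N3 and C9-C10 included; C8 now bears N11, C7 and its methyl group, and C9 bears N3, C10 and its hydrogen.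

One level throughout, B3LYP-D3(BJ)/def2-SVP, geometries and harmonic frequencies included; 298.15 K, an ideal gas at 1 atm; in this class one molecule passes through the saddle point; each barrier is taken from the reactant at its lowest located minimum. To reach a free energy of activation the electronic barrier is corrected for zero-point energy, for thermal enthalpy and, through minus the temperature times its change, for entropy. A correction of -0.9 kcal/mol leads from this step's barrier of 1.1 kcal/mol in electronic energy to 0.2 kcal/mol in free energy. -0.1 kcal/mol is the entropy term by itself: translation and nearly all rotation of the single molecule carry through to the saddle point unchanged. 53 steps counted for the class: a median correction of -0.8 kcal/mol, four in five between -1.0 kcal/mol and -0.7 kcal/mol; this step's correction lies inside that range. The class's lesson for a further step: electronic barrier less 0.8 kcal/mol for the barrier in free energy; a margin of 0.2 kcal/mol covered at least four in five counted steps. Here: 1.1 kcal/mol less 0.8 kcal/mol leaves 0.3 kcal/mol, against 0.2 kcal/mol computed: 0.1 kcal/mol apart, inside the margin.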